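Which atoms make up the ring in which the bonds change? Read them off the step as drawn: `C[C:3](=[CH2:7])[C:4](F)=[CH2:9].Clc1ccccc1[CH:5]=[O:8]>>C[C:3]1=[C:4](F)[CH2:9][O:8][C@@H:5](c2ccccc2Cl)[CH2:7]1`. As drawn, from left to right, this step is a hetero-Diels-Alder reaction of a diene with a heterodienophile. At the saddle point the reacting atoms form a ring of six atoms, with an endo shape: C9, C4, C3 and C7 come from `[CH2:7]=[C:3](C)[C:4](=[CH2:9])F`, C5 and O8 from `[O:8]=[CH:5]c1ccccc1Cl`. What has to happen in that ring? Two bonds form, C7-C5 and C9-O8. C3-C4 rises to a double bond. C7-C3 drops to a single bond, C4-C9 drops to a single bond, and C5-O8 drops to a single bond. The fluorine stays on C4 and the methyl group stays on C3.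

A sceptic wants one thing settled before any energy: where do the structures come from? The saddle point and the minima on both sides were optimised at B3LYP-D3(BJ)/def2-SVP in the gas phase, and every other level here is a single point on those geometries. The setting, unless another is named: electronic energy, B3LYP-D3(BJ)/def2-SVP, the gas phase, with a barrier measured from the separated molecules. How high is the barrier at that level, what do the other levels give for the same structures, and how far apart do those numbers stand?

The step faces a barrier that comes to 18.1 kcal/mol above the separated molecules, in electronic energy at B3LYP-D3(BJ)/def2-SVP in the gas phase. Taking the single points in turn, the calculation next yields a barrier that comes to 29.0 kcal/mol above the separated molecules, in electronic energy at B3LYP/6-31G(d)//B3LYP-D3(BJ)/def2-SVP in the gas phase. Another single point brings a barrier that comes to 19.2 kcal/mol above the separated molecules, in electronic energy at PBE0-D3(BJ)/def2-TZVP//B3LYP-D3(BJ)/def2-SVP in the gas phase. The remaining two share one functional on two basis sets. One of them gives a barrier that comes to 21.3 kcal/mol above the separated molecules, in electronic energy at ωB97X-D/def2-SVP//B3LYP-D3(BJ)/def2-SVP in the gas phase. The other yields a barrier that comes to 25.4 kcal/mol above the separated molecules, in electronic energy at ωB97X-D/def2-TZVP//B3LYP-D3(BJ)/def2-SVP in the gas phase.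

What about the two ends of the path? The starting point is a reaction energy of -24.7 kcal/mol between the separate, relaxed molecules of the two sides, in electronic energy at B3LYP-D3(BJ)/def2-SVP in the gas phase. The same structures then give a reaction energy of -17.3 kcal/mol between the separate, relaxed molecules of the two sides, in electronic energy at B3LYP/6-31G(d)//B3LYP-D3(BJ)/def2-SVP in the gas phase. Next stands a reaction energy of -28.4 kcal/mol between the separate, relaxed molecules of the two sides, in electronic energy at PBE0-D3(BJ)/def2-TZVP//B3LYP-D3(BJ)/def2-SVP in the gas phase. The shared functional offers a reaction energy of -30.6 kcal/mol between the separate, relaxed molecules of the two sides, in electronic energy at ωB97X-D/def2-SVP//B3LYP-D3(BJ)/def2-SVP in the gas phase. Its other basis set offers a reaction energy of -24.4 kcal/mol between the separate, relaxed molecules of the two sides, in electronic energy at ωB97X-D/def2-TZVP//B3LYP-D3(BJ)/def2-SVP in the gas phase.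

How far does each single point stand from the barrier at the geometry's own level? Taking the same order, with B3LYP-D3(BJ)/def2-SVP as the reference, B3LYP/6-31G(d)//B3LYP-D3(BJ)/def2-SVP gives a barrier, counted from the separated molecules, that is 10.9 kcal/mol higher, in electronic energy in the gas phase. For the next single point, with B3LYP-D3(BJ)/def2-SVP as the reference, PBE0-D3(BJ)/def2-TZVP//B3LYP-D3(BJ)/def2-SVP gives a barrier, counted from the separated molecules, that is 1.1 kcal/mol higher, in electronic energy in the gas phase. Turning to the shared functional, with B3LYP-D3(BJ)/def2-SVP as the reference, ωB97X-D/def2-SVP//B3LYP-D3(BJ)/def2-SVP gives a barrier, counted from the separated molecules, that is 3.2 kcal/mol higher, in electronic energy in the gas phase. Last of all, with B3LYP-D3(BJ)/def2-SVP as the reference, ωB97X-D/def2-TZVP//B3LYP-D3(BJ)/def2-SVP gives a barrier, counted from the separated molecules, that is 7.3 kcal/mol higher, in electronic energy in the gas phase.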